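`C/[C:6]([CH:2]=O)=[C:9](\C)[NH2:5]`

Which bonds have to be made and broken among N5, C2, C6 and C9 in `C/[C:6]([CH:2]=O)=[C:9](\C)[NH2:5]>>C[C:6]#[C:9]C.O=[CH:2][NH2:5]`? In this step, as in every member of its class, a carbon-nitrogen bond forms, a carbon-carbon bond breaks, a carbon-nitrogen bond breaks and a carbon-carbon double bond becomes a triple bond; the members are steps that start from one molecule, all from a public data set and recomputed here. Of a structure only the changing bonds, and which of them have an atom in common, decide on membership; 10 non-hydrogen atoms is the largest member's size. Take `C/[C:9]([NH2:5])=[C:6](\C)[CH:2]=O` as your starting point. What is it? It is an open chain built on the C6-C9 double bond. C6 bears a methyl group and the formyl group, whose carbon is C2; C9 bears a methyl group and the amino group, whose nitrogen is N5. Where do those groups stand? As drawn, the two methyl groups share one side of the double bond, and C2 and N5 share the other. Now name the changes. A new bond forms between N5 and C2, two atoms that sit on neighbouring carbons. C6-C2 breaks and C9-N5 breaks, which takes both groups off the chain. At the saddle point the reacting atoms form a ring of four atoms. What comes out? You get `[NH2:5][CH:2]=O`, formamide, where C2 now bears its oxygen, its hydrogen and N5, and `C[C:6]#[C:9]C`, where C6 and C9 share a triple bond and each bears a methyl group. Barriers from the minimum at the reactant end of the path, in electronic energy, in the gas phase, on geometries optimised at B3LYP-D3(BJ)/def2-SVP. Between M06-2X/def2-TZVP and ωB97M-V/def2-TZVP this step's barrier moves by -1.0 kcal/mol: from 79.3 kcal/mol to 78.3 kcal/mol. Of its class 56 steps are computed alike: for them that move has a median of -1.4 kcal/mol, and eight of ten lie between -2.4 kcal/mol and -0.4 kcal/mol: this step lies inside that span. What carries over to a next step computed alike is the barrier at M06-2X/def2-TZVP plus the class's median, with an allowance of 1.0 kcal/mol, as an estimate of the barrier at ωB97M-V/def2-TZVP: eight of ten or more of the counted steps lay inside. Taken as it is, this step's barrier at M06-2X/def2-TZVP misses the one at ωB97M-V/def2-TZVP by 1.0 kcal/mol; with the median added the sum reads 77.9 kcal/mol and misses by 0.4 kcal/mol: within the allowance. This step is one of the 56 steps counted.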